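I start from the drawing: `C[C@@H](NC([C@@H](CC(=O)O)NC(=O)c1ccc(-[c:3]2[n:8][n:5][c:9]([n:7][n:2]2)C)cc1)=O)CCC(C)C.CO[CH:4]=[CH2:11]>>c1(ccc(cc1)C(=O)N[C@H](CC(=O)O)C(N[C@H](C)CCC(C)C)=O)[C@@:3]12[N:8]=[N:5][C@:9]([N:7]=[N:2]2)([C@H:4](OC)[CH2:11]1)C`. I look at the reacting atoms first. C3 carries the aryl ring with its amide chain. C9 carries a methyl group. The substrate holds a six-membered ring of two carbons and four nitrogens. In the methyl vinyl ether, C4 carries the methoxy group. C11 is the bare methylene end.

In kind, the step is a cycloaddition of an alkene to a tetrazine, as far as the bicycle that still holds nitrogen.

Now I list the changes. C3-C11 and C9-C4 form. C11-C4 becomes a single bond. N2-C3, C3-N8, C9-N7 and C9-N5 each drop to a single bond. N7-N2 and N8-N5 each rise to a double bond.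

What would one expect from this? The forecaster was given the drawings, the changing bonds, the method and what was asked, but no number. The forecaster reasoned that the methoxy group would donate into the double bond and put the largest frontier orbital coefficient on C11. The forecaster thought that C9-C4 should lag because C4 would build up some oxocarbenium character. The forecaster expected a concerted but clearly asynchronous transition state with C3-C11 shorter than C9-C4.

The barrier comes next in that reasoning. The forecaster reasoned that the ring would have to pucker into a boat. It thought that the methyl and aryl groups would reduce the ring's electrophilicity a little. The forecaster argued that the ether's donation should lower the barrier against a simple alkene. It assumed that dispersion attraction between the partners should help further.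

I go to the saddle point now. The optimised structure shows lengths of 1.99 Å for C3-C11 and 2.31 Å for C9-C4 in the transition state. The guess of 2.05 Å for C3-C11 lay 0.06 Å too long. The forecast of 2.45 Å for C9-C4 was 0.14 Å too long. For comparison, the product has C3-C11 of length 1.55 Å at the product end of the path and C9-C4 at 1.56 Å at the product end of the path.

How far has each bond changed? I need one definition for that. Charges and Wiberg bond orders come from GFN2-xTB. For the new bonds I read C3-C11 with a bond order of 0.41 at the transition state and C9-C4 with a bond order of 0.21. The alkene bond shows C11-C4 with a bond order of 1.45. Around C3 I find N2-C3 with a bond order of 1.20 and C3-N8 with a bond order of 1.17. Around C9 I find C9-N7 with a bond order of 1.26 and C9-N5 with a bond order of 1.26. The two nitrogen-nitrogen bonds show N7-N2 with a bond order of 1.53 and N8-N5 with a bond order of 1.55.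

How high is the climb?

Both energies and geometries are those of OrbMol v2 (a neural network potential). The potential imitates ωB97M-V/def2-TZVPD. A small network trained on similar steps at the potential's target DFT level corrected both geometries and energies. Barriers are counted from the separate molecules, in gas-phase electronic energy. For this step the calculation yields a barrier of 14.6 kcal/mol. The blind guess of 9.0 kcal/mol for the barrier lay 5.6 kcal/mol too low. The barrier is that of one initial conformer.

And how do the two sides compare? The bicycle comes with a reaction energy of -20.1 kcal/mol between the separated, relaxed molecules of the two sides.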